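Start with the groups on the reacting atoms, and keep the reaction in front of you: `O=[C:2]1[CH:6]=[CH:7][C@@:3]1(F)c1ccco1>>O=[C:2]=[CH:6]/[CH:7]=[C:3](\F)c1ccco1`. The ring carbon C3 carries a fluorine atom and a furan ring, bound through the furan carbon next to the furan oxygen, and right beside it stands C2, the carbonyl carbon with its oxygen. As drawn, from left to right, this step is an electrocyclic ring opening of a cyclobutenone to a vinylketene.

What does the reactant look like, then? You have a ring of four carbons, C2, C6, C7 and C3 in that order, closed by the bond between C3 and C2. C6 and C7 each carry one hydrogen and are joined by the ring's double bond. C6 stands next to the carbonyl carbon, C7 next to the carbon that bears the fluorine. C3 has four different neighbours, and the drawing gives it a definite configuration.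

Which bonds change? Read them round the ring. C2-C3 breaks, and the ring opens there. C2-C6 rises to a double bond. C6-C7 drops to a single bond. C7-C3 rises to a double bond. And the furan ring? Its own bonds stand outside this list.

What is new in the product? You now have an open chain. At one end C2 is doubly bonded to both its oxygen and C6, the ketene unit. At the other end C3 keeps its fluorine and its furan ring and is doubly bonded to C7, and the drawing places the fluorine on the same side of that double bond as C6.

Electronic energies in the gas phase, barriers from the minimum at the reactant end of the path; both levels on geometries from B3LYP-D3(BJ)/def2-SVP. From B3LYP/def2-SVP to B3LYP-D3(BJ)/def2-SVP this step's barrier goes from 26.5 kcal/mol to 26.5 kcal/mol: by 0.0 kcal/mol. The class's own record, 91 steps computed alike: a median move of -0.6 kcal/mol, eight of ten from -1.0 kcal/mol to -0.3 kcal/mol: this step lies over the upper end of that span. For a next step of this class computed alike: add the class's median to the barrier at B3LYP/def2-SVP and allow for 0.4 kcal/mol: so near the sum came to the barrier at B3LYP-D3(BJ)/def2-SVP in eight of ten or more of these steps. For this step the sum did not come within the allowance: 25.9 kcal/mol, 0.6 kcal/mol from its barrier at B3LYP-D3(BJ)/def2-SVP.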